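`C[C@@H:8]1[CH:7]=[C:2](c2ccccc2Cl)[CH2:1][C:4](=O)[O:5]1`

C1-C4 and C8-O5 are the two bonds that break in `C[C@@H:8]1[CH:7]=[C:2](c2ccccc2Cl)[CH2:1][C:4](=O)[O:5]1>>C/[CH:8]=[CH:7]\[C:2](c1ccccc1Cl)=[CH2:1].O=[C:4]=[O:5]`. The step drawn here, read from left to right, is a retro-hetero-Diels-Alder loss of carbon dioxide from a 3,6-dihydro-2-pyranone to a diene. The reactant `C[C@@H:8]1[CH:7]=[C:2](c2ccccc2Cl)[CH2:1][C:4](=O)[O:5]1` is a six-membered ring of five carbon atoms and one oxygen atom. C4 is the carbonyl carbon of the ester group: it carries the exocyclic oxygen atom and is joined to the ring oxygen O5. On its other side O5 is joined to C8, a ring carbon that bears a methyl group and one hydrogen and is a stereocentre as drawn. C7, a ring carbon with one hydrogen, is double-bonded to C2, and C2 carries an ortho-chlorophenyl group. C1 is a methylene group between C2 and C4. Two molecules stand on the product side: the open-chain diene `[CH2:1]=[C:2](/[CH:7]=[CH:8]\C)c1ccccc1Cl` and carbon dioxide `O=[C:4]=[O:5]`, which is made up of C4, O5 and the carbonyl oxygen atom. No two atoms that are unbonded in the reactant are joined in the products. C1-C2 rises to a double bond, and C1 becomes the methylene end of the diene. C7-C8 rises to a double bond, across which the methyl group and C2 stand cis as drawn. C2-C7 drops to a single bond, the link between the two double bonds of the diene. O5-C4 rises to a double bond, the second carbon-oxygen double bond of carbon dioxide. A reaction energy is the difference between the separate, relaxed molecules of the two sides; electronic energies in the gas phase are used throughout; the geometries come from B3LYP-D3(BJ)/def2-SVP and stay the same at both levels. For this step the calculation gives a reaction energy of 3.0 kcal/mol at B3LYP/def2-SVP and of 5.7 kcal/mol at B3LYP-D3(BJ)/def2-SVP, a shift of +2.7 kcal/mol. Over 492 counted steps of this class, the median shift is +4.3 kcal/mol and eight of ten fall between +3.6 kcal/mol and +5.9 kcal/mol; this step, one of those counted, lies under that span. For a further step in this class, add 4.3 kcal/mol to its reaction energy at B3LYP/def2-SVP to estimate the one at B3LYP-D3(BJ)/def2-SVP, give or take 1.6 kcal/mol, that span's farthest reach from its median; the margin is on the shift between the two levels alone, not on how accurate either level is. For this step the rule yields 3.0 kcal/mol plus 4.3 kcal/mol, that is 7.3 kcal/mol; the value computed at B3LYP-D3(BJ)/def2-SVP is 5.7 kcal/mol, a gap of 1.6 kcal/mol, inside the margin; a step beyond the span's end nearer the median can still lie inside the margin, which is the span's longer side.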